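`O=[N+]([O-])c1cccc([C@H:2]2[CH:8]=[CH:7][CH2:6][S@@:9](=O)[O:3]2)c1>>O=[N+]([O-])c1cccc(/[CH:2]=[CH:8]/[CH:7]=[CH2:6])c1.O=[S:9]=[O:3]`

`C[Si](C)(C)C[C@@H:2]1[CH:8]=[CH:7][CH2:6][S@:9](=O)[O:3]1>>C[Si](C)(C)C/[CH:2]=[CH:8]/[CH:7]=[CH2:6].O=[S:9]=[O:3]`

One class holds both reactions shown: taken from left to right as drawn, either one is a retro-hetero-Diels-Alder loss of sulfur dioxide from a sultine to a diene.

Both reactions start from the same ring and end with the same small molecule. The ring has six atoms, running C2, C8, C7, C6, S9, O3 and back to C2, with a double bond between C7 and C8 and a second oxygen bonded to S9 outside the ring. On the right-hand side that ring is gone: each reaction gives an open-chain diene, running C2, C8, C7, C6, and a separate molecule of sulfur dioxide, made up of S9, O3 and the outer oxygen.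

The bond changes are alike in both reactions. C6-S9 breaks and C2-O3 breaks. C8-C2 rises to a double bond, C6-C7 rises to a double bond, and C7-C8 drops to a single bond. O3-S9 rises to a double bond.

The one thing changed from member to member is the group on C2. In the 3-nitrophenyl member, C2 carries a benzene ring directly through one ring carbon, and the nitro group stands at the meta position of that ring. In the (trimethylsilyl)methyl member, C2 carries a methylene, and the silicon with its three methyl groups stands on that methylene. On the left-hand side, C2 is the ring carbon bonded to O3, which puts the group on an atom whose bonds change. On the right-hand side the group is still on C2, now one end of the diene, and C6 at the other end carries hydrogens alone.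

One definition serves both members: right-hand side less left-hand side, taken between the separate, relaxed molecules of the two sides; what is compared throughout is the electronic reaction energy in the gas phase; which member has the lower, that is the more negative, reaction energy is said only for differences above 1.0 kcal/mol; the same structures, those optimised at B3LYP-D3(BJ)/def2-SVP, are used at both levels.

At B3LYP-D3(BJ)/def2-SVP the reaction energy of the 3-nitrophenyl member is 10.4 kcal/mol and that of the (trimethylsilyl)methyl member 16.2 kcal/mol; the two differ by 5.8 kcal/mol, with the 3-nitrophenyl member the lower.

At B3LYP-D3(BJ)/def2-TZVP, -0.5 kcal/mol is computed as the reaction energy of the 3-nitrophenyl member, 3.7 kcal/mol as that of the (trimethylsilyl)methyl member: a difference of 4.2 kcal/mol, and the 3-nitrophenyl member lies lower.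

The (trimethylsilyl)methyl member's reaction energy less the 3-nitrophenyl member's equals the energy of an exchange on paper, in which the (trimethylsilyl)methyl member's reaction runs forwards and the 3-nitrophenyl member's backwards.

As the level changes, the 3-nitrophenyl member's reaction energy shifts by -10.9 kcal/mol, the (trimethylsilyl)methyl member's by -12.5 kcal/mol; that takes the difference from +5.8 kcal/mol to +4.2 kcal/mol: a change of 1.6 kcal/mol.

The count for this class covers 306 pairs built from 266 reactions: the median sizes are 10.7 kcal/mol for the shift of a reaction energy and 0.3 kcal/mol for the change of a difference; in eight pairs out of ten the change stays at 0.9 kcal/mol or less; a lower member is named at B3LYP-D3(BJ)/def2-SVP in 159 pairs; at B3LYP-D3(BJ)/def2-TZVP that member stays lower in 130, gives way in none, and the call is too close in 29; this pair is one of the pairs counted for the class.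

For one more pair from the class, the difference at B3LYP-D3(BJ)/def2-TZVP can be put equal to the one at B3LYP-D3(BJ)/def2-SVP, a rule that is off by 0.9 kcal/mol or less eight times out of ten; the ranking is kept in 130 of 159 ranked pairs; one reaction energy alone shifts by 10.7 kcal/mol in the median, at least double the 0.3 kcal/mol of a difference; whether either level is right in itself, these counts do not say.

In this pair the difference changes by 1.6 kcal/mol, outside the rule's 0.9 kcal/mol; the ranking is the same both times: the 3-nitrophenyl member lies lower at B3LYP-D3(BJ)/def2-SVP and at B3LYP-D3(BJ)/def2-TZVP.

How often such an estimate holds was counted on some computed cases of the class; for further cases it may hold less often.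

On the same geometries ωB97M-V/def2-TZVP gives reaction energies of +5.5 kcal/mol for the 3-nitrophenyl member and +9.1 kcal/mol for the (trimethylsilyl)methyl member. Whether the step for the 3-nitrophenyl member is uphill or downhill therefore depends on the level.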